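`N[CH:3]=[CH2:4].O=[C:6](NO)[CH2:7]O`

The ring in which the bonds change consists, at the saddle point, of four reacting atoms, C3, C4, C6 and C7, and the reaction as drawn is `N[CH:3]=[CH2:4].O=[C:6](NO)[CH2:7]O>>N[CH:3]([CH2:4][C:6](=O)NO)[CH2:7]O`. The steps classed with this one are steps that start from two molecules, taken from a public data set and computed anew; they share one pattern of bonds with it: two carbon-carbon bonds form, a carbon-carbon bond breaks and a carbon-carbon double bond becomes a single bond. For the class it counts which bonds change and which of them share an atom, nothing else in the molecules; no member has more than 10 non-hydrogen atoms. The alkene `N[CH:3]=[CH2:4]` is vinylamine. Its C3 carries the amino group and one hydrogen, and its C4 is a terminal methylene carbon. The other molecule, `O=[C:6](NO)[CH2:7]O`, is a hydroxamic acid with two carbons in its chain, joined by the single bond C7-C6. C6 is the carbonyl carbon, and besides its oxygen and C7 it carries a nitrogen that bears a hydroxyl group. C7 is a methylene carbon that carries a second hydroxyl group. Between these two molecules, C3-C7 forms and joins the amino-bearing alkene carbon to the hydroxyl-bearing methylene carbon. C4-C6 forms as well and joins the terminal alkene carbon to the carbonyl carbon. In the same step C7-C6 breaks, and C3-C4 drops to a single bond. The product `N[CH:3]([CH2:7]O)[CH2:4][C:6](=O)NO` is an open chain whose new bonds are C3-C7 and C4-C6. In it, C3 bears the amino group, one hydrogen, C4 and C7. C4 is a methylene carbon between C3 and C6, C6 is the carbonyl carbon of the hydroxamic acid, and C7 is a hydroxymethyl carbon on C3. Both barriers count from the separated molecules, at B3LYP-D3(BJ)/def2-SVP, with geometries and harmonic frequencies of that level, as ideal gases at 298.15 K and 1 atm each; in this class two molecules meet at the saddle point. From electronic to Gibbs free energy a barrier adds three changes: zero-point energy, thermal enthalpy, and entropy times minus the temperature. This step's barrier is 56.1 kcal/mol in electronic energy and 70.3 kcal/mol in free energy: a correction of +14.2 kcal/mol. Taken alone the entropy term amounts to +13.9 kcal/mol; joining two freely moving molecules into one unit at the saddle point trades translation and rotation for vibration. +13.8 kcal/mol is the median correction over 186 of the class's steps, and +12.2 kcal/mol to +15.2 kcal/mol holds four in five of them; the step told here lies inside that range. On a further step of the class add 13.8 kcal/mol to the electronic barrier and keep a margin of 1.6 kcal/mol: that held in at least four of five counted steps. Here: 69.9 kcal/mol by the sum, 70.3 kcal/mol by the calculation: 0.4 kcal/mol apart, inside the margin.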